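`CC(=O)/[CH:2]=[N+:8](/C)[O-:7].N#CC[CH:3]=[CH2:9]>>CC(=O)[C@@H:2]1[N:8](C)[O:7][C@H:3](CC#N)[CH2:9]1`

`CC(=O)/[CH:2]=[N+:8](/C)[O-:7].CO[CH:3]=[CH2:9]>>CO[C@@H:3]1[O:7][N:8](C)[C@H:2](C(C)=O)[CH2:9]1`

As drawn, from left to right, either reaction is a 1,3-dipolar cycloaddition of a nitrone to an alkene.

The single change between the two structures is the group on C3 of the alkene: a cyanomethyl group in the cyanomethyl member, a methoxy group in the methoxy member. In the cyanomethyl member, that group is joined to C3 through a methylene carbon, which bears the cyano group; in the methoxy member, it is joined through its oxygen, which bears a methyl group. The nitrone is the same molecule in both: C2 carries an acetyl group and a hydrogen and is double-bonded to N8, which carries a methyl group and O7, with a formal positive charge on N8 and a formal negative charge on O7. The other alkene carbon, C9, is a methylene end. Two bonds form in each reaction, C2-C9 and O7-C3. C2-N8 drops to a single bond, C9-C3 drops to a single bond, and no bond breaks as drawn. The changed group stands directly on a reacting atom: C3 is one end of the new bond to O7. Each product is a neutral isoxazolidine, a saturated five-membered ring running O7, N8, C2, C9, C3, with the acetyl group on C2, the methyl group on N8 and the varied group on C3.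

A barrier means, for both members, the height above the separated molecules; all barriers here are electronic energies in the gas phase; no structure is optimised anew for either level: the geometries are those of B3LYP-D3(BJ)/def2-SVP; which barrier is the lower is said only for gaps over 1.0 kcal/mol. The cyanomethyl member's barrier stands at 16.4 kcal/mol and the methoxy member's at 14.9 kcal/mol at B3LYP/def2-SVP: the methoxy member has the lower one, by 1.5 kcal/mol. At B3LYP-D3(BJ)/def2-SVP, the cyanomethyl member has a barrier of 8.1 kcal/mol and the methoxy member one of 6.8 kcal/mol: the methoxy member has the lower one, by 1.3 kcal/mol. Set against B3LYP/def2-SVP, B3LYP-D3(BJ)/def2-SVP moves the cyanomethyl member's barrier by -8.3 kcal/mol and the methoxy member's by -8.1 kcal/mol; the methoxy member's barrier less the cyanomethyl member's makes a gap of -1.5 kcal/mol before the change and of -1.3 kcal/mol after, a move of 0.2 kcal/mol. Across 161 counted pairs of 208 reactions in this class, the same change of level moves a barrier by 8.5 kcal/mol in the median and a pair's gap by 0.6 kcal/mol, sizes without sign; eight of ten gaps move by 1.1 kcal/mol or less; where the gap is called at B3LYP/def2-SVP, in 95 pairs, the order holds at B3LYP-D3(BJ)/def2-SVP in 84, turns in none and is too close to call in 11; this pair is one of those counted. As for a further pair of this class, the gap at B3LYP/def2-SVP carries over to B3LYP-D3(BJ)/def2-SVP as it is, within 1.1 kcal/mol in eight cases of ten; a barrier by itself moves by 8.5 kcal/mol in the median, at least twice as far as a gap (0.6 kcal/mol); these numbers leave aside how near either level comes to the truth. Here the gap moves by 0.2 kcal/mol and so lies within the 1.1 kcal/mol that eight of ten keep; and the order stands: the lower barrier is the methoxy member's at B3LYP/def2-SVP and at B3LYP-D3(BJ)/def2-SVP.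

How often such an estimate holds was counted on some computed cases of the class; for further cases it may hold less often.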